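In `CC(C)O[C@@H]1C[C@H:7]2[N:3]=[N:5][C@:9]1(C)[N:4]=[N:1]2>>CC(C)O[C@@H]1C[CH:7]=[N:3][N:5]=[C:9]1C.[N:1]#[N:4]` the bonds that have to break are C9-N4 and N1-C7. The step drawn here, read from left to right, is a retro-Diels-Alder loss of dinitrogen from the bicyclic adduct of an azine and an alkene. The reactant `CC(C)O[C@@H]1C[C@H:7]2[N:3]=[N:5][C@:9]1(C)[N:4]=[N:1]2` has two bridgeheads, C7 and C9, linked by three bridges of two atoms each. C7 carries one hydrogen and C9 a methyl group. Two bridges are nitrogen pairs, N3 and N5 in one, N4 and N1 in the other, each pair drawn with a double bond. The third bridge is made of carbon: a methylene group on C7 and, on C9, a ring carbon bearing an isopropoxy group through oxygen. Any two bridges make a six-membered ring with the bridgeheads. The N4 and N1 pair leaves as dinitrogen `N#N`, with a triple bond between the two atoms. The remainder, `C[C:9]1=[N:5][N:3]=[CH:7]C[C@H]1OC(C)C`, is a single six-membered ring of C7, N3, N5, C9 and the two carbons of the third bridge. C7-N3 rises to a double bond, as does C9-N5, and N3-N5 drops to a single bond. Both barriers are electronic energies in the gas phase, counted from the reactant at its lowest located minimum, on geometries from B3LYP-D3(BJ)/def2-SVP. This step's barrier is 8.5 kcal/mol at B3LYP/def2-SVP and 8.9 kcal/mol at B3LYP-D3(BJ)/def2-SVP: it moves by +0.4 kcal/mol. Eight of ten of the 376 steps of its class computed alike show a move between +0.1 kcal/mol and +0.6 kcal/mol, with a median of +0.3 kcal/mol: this step lies inside that span. In the median the class hardly moves, by +0.3 kcal/mol: what matters is the allowance; for a next step computed alike expect the barrier at B3LYP-D3(BJ)/def2-SVP within 0.3 kcal/mol of its barrier at B3LYP/def2-SVP plus the class's median: in the class itself that held for eight of ten or more of the steps. With nothing added this step's barriers at B3LYP/def2-SVP and at B3LYP-D3(BJ)/def2-SVP lie 0.4 kcal/mol apart; the class's median added gives a sum of 8.8 kcal/mol, 0.1 kcal/mol away: within the allowance. This step is itself among the 376 steps counted.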